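Note to self: start from the groups on the reacting atoms, as drawn in `CC(=O)[N-:9][N+:7](C)=[CH2:4].COC[CH:1]=[CH2:3]>>COC[C@@H:1]1[CH2:4][N:7](C)[N:9](C(C)=O)[CH2:3]1`. The step drawn here, read from left to right, is a 1,3-dipolar cycloaddition of an azomethine imine to an alkene. On the left, the azomethine imine is a three-atom chain of C4, N7 and N9. C4 is a methylene end, double-bonded to N7, and N7 carries the positive charge and a methyl group. N9 carries the negative charge and an acetyl group, attached through its carbonyl carbon. Next to it stands the alkene, with its double bond between C1 and C3. C3 is the methylene end, and C1 bears one hydrogen and the methoxymethyl group, whose ether oxygen lies one carbon away from C1. On the right there is one neutral molecule, a saturated five-membered ring containing the adjacent nitrogens N7 and N9. Two bonds form: C4-C1 joins the methylene end of the azomethine imine to the substituted alkene carbon, and N9-C3 joins the acetyl-bearing nitrogen to the methylene end of the alkene. C4-N7 drops to a single bond, and C1-C3 drops to a single bond. The formal charges on N7 and N9 are gone on the right. C1 is now a ring stereocentre, drawn with one defined configuration, and it carries the methoxymethyl group. Throughout this class two molecules become one; everything here is at B3LYP-D3(BJ)/def2-SVP in the gas phase, the geometries and harmonic frequencies too; the two reaction energies told here are taken between the separate, relaxed molecules of the two sides, as the product side's energy less the reactant side's. For this step the calculation gives a reaction energy of -49.8 kcal/mol in electronic energy and of -44.6 kcal/mol with zero-point energy: its correction is +5.2 kcal/mol. The correction is a change in zero-point energy, the energy that every vibration keeps even at absolute zero: one molecule made from two has more vibrations than the two had together. Class aside, over 22,029 computed steps in which two molecules become one, none larger than 28 non-hydrogen atoms, around a median of +4.5 kcal/mol, four in five of the corrections lie from +3.4 kcal/mol to +5.6 kcal/mol; without a class to go by, the estimate is the electronic reaction energy plus 4.5 kcal/mol, give or take 1.1 kcal/mol. That count is mostly of cycloadditions, though, and a whole class of any kind can lie outside its margin. Among 238 counted steps of this class the median correction is +4.7 kcal/mol; +4.3 kcal/mol to +5.1 kcal/mol holds four in five; the step told here stands over that range. The reaction energy with zero-point energy of a further step of this class is estimated by its electronic reaction energy plus 4.7 kcal/mol, the margin being 0.4 kcal/mol (how far that range reaches from its median); it is the correction's spread that the margin measures: how accurate the reaction energy is at this level is another matter. For this step the count of molecules alone leads to -45.3 kcal/mol, the calculation to -44.6 kcal/mol: a gap of 0.7 kcal/mol, inside the count's margin of 1.1 kcal/mol. The class's rule yields -49.8 kcal/mol plus 4.7 kcal/mol, that is -45.1 kcal/mol, and leaves 0.5 kcal/mol to the computed -44.6 kcal/mol: outside the class's margin of 0.4 kcal/mol; of the two the class's rule lands nearer.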